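Student: Which bonds change in this step, and how high is its barrier?

Tutor: Start with the ring of atoms in which the bonds change, labelled in `C[N-:3][N+:1]#[C:4]C(F)(F)F.COC(=O)[C:6]#[N:9]>>COC(=O)[c:6]1[n:3](C)[n:1][c:4](C(F)(F)F)[n:9]1`: at the saddle point the reacting atoms N3, N1, C4, N9 and C6 form a ring of five. The step drawn here, read from left to right, is a 1,3-dipolar cycloaddition of a nitrile imine to a nitrile. The nitrile imine is a chain of three reacting atoms. N3 bears a methyl group and the formal negative charge, N1 bears the formal positive charge and is triple-bonded to C4, and C4 bears the trifluoromethyl group. In the nitrile, a triple bond joins C6 to N9, and C6 bears the methyl ester group. Two bonds form between the molecules: C4-N9 joins the carbon end of the nitrile imine to the nitrile nitrogen, and N3-C6 joins its nitrogen end to the nitrile carbon. These two new bonds close the ring of the product, which carries no formal charges. C4-N1 and N9-C6, triple bonds in the reactants, are ring bonds there.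

Measured from the separated molecules, the two barriers share one level, B3LYP-D3(BJ)/def2-SVP in the gas phase, which also gave geometries and harmonic frequencies; in this class two molecules meet at the saddle point. The energy that vibrations keep at absolute zero, the zero-point energy, differs between starting point and saddle point: that difference is added to the electronic barrier. This step's barrier: 2.2 kcal/mol in electronic energy, 2.7 kcal/mol with zero-point energy; the correction is +0.5 kcal/mol. Over 39 counted steps of the class: a median correction of +0.8 kcal/mol, +0.5 kcal/mol to +1.3 kcal/mol for four in five; this step's correction lies at the lower end of that range. For a further step of the class: its electronic barrier plus 0.8 kcal/mol, margin 0.5 kcal/mol: enough in at least four of five counted steps. Here: 3.0 kcal/mol by the sum, 2.7 kcal/mol by the calculation: 0.3 kcal/mol apart, inside the margin.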